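The tert-butyl member: `CC(C)(C)[C@H:7]1[CH:1]=[CH:8][CH2:5][O:2][C:6]1=O>>CC(C)(C)/[CH:7]=[CH:1]\[CH:8]=[CH2:5].O=[C:6]=[O:2]`. The trifluoromethyl member: `O=[C:6]1[O:2][CH2:5][CH:8]=[CH:1][C@H:7]1C(F)(F)F>>O=[C:6]=[O:2].FC(F)(F)/[CH:7]=[CH:1]\[CH:8]=[CH2:5]`. The two reactions drawn here belong to one class: read from left to right, each is a retro-hetero-Diels-Alder loss of carbon dioxide from a 3,6-dihydro-2-pyranone to a diene.

The one change in constitution between the two structures: C7 carries a tert-butyl group in the tert-butyl member and a trifluoromethyl group in the trifluoromethyl member. Everything else as drawn is shared, labels included, except that the spatial arrangement at C7 is mirrored, which does not affect the energies. Each reactant is a six-membered ring with one ring oxygen, a ring carbonyl and one ring double bond. Going round the ring: C7 is bonded to C1, C1 is double-bonded to C8, C8 is bonded to the methylene carbon C5, C5 to the ring oxygen O2, O2 to the carbonyl carbon C6, and C6 back to C7. C7 also holds one hydrogen and is the stereocentre. In both members, C7-C6 breaks and C5-O2 breaks, and the ring comes apart into two molecules. No new bond appears between atoms that were unbonded. C7-C1 rises to a double bond, C8-C5 rises to a double bond, C1-C8 drops to a single bond and O2-C6 rises to a double bond. The changed group sits directly on C7, an atom that loses a bond, and stays there. The products are carbon dioxide, made of C6 with its two oxygens, and an open-chain diene running from C7 to C5, with the tert-butyl or trifluoromethyl group on its end carbon C7.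

Both members' barriers are counted from the reactant at its lowest located minimum; the kind of energy and the medium stay the same throughout: electronic energy, in the gas phase; the energies at both levels rest on the geometries optimised at B3LYP-D3(BJ)/def2-SVP; at 1.0 kcal/mol or less a gap counts as too close to call. For the tert-butyl member the barrier at B3LYP-D3(BJ)/def2-SVP is 49.9 kcal/mol, for the trifluoromethyl member it is 46.2 kcal/mol; the trifluoromethyl member's is the lower by 3.7 kcal/mol. At B3LYP-D3(BJ)/def2-TZVP one finds a barrier of 46.7 kcal/mol for the tert-butyl member and of 43.9 kcal/mol for the trifluoromethyl member: the trifluoromethyl member has the lower barrier, by 2.8 kcal/mol. From B3LYP-D3(BJ)/def2-SVP to B3LYP-D3(BJ)/def2-TZVP the tert-butyl member's barrier moves by -3.2 kcal/mol and the trifluoromethyl member's by -2.3 kcal/mol; taken as the trifluoromethyl member's barrier less the tert-butyl member's, the gap is -3.7 kcal/mol at B3LYP-D3(BJ)/def2-SVP and -2.8 kcal/mol at B3LYP-D3(BJ)/def2-TZVP, a move of 0.9 kcal/mol. Among 387 counted pairs that 306 reactions of the class form, the median size of a barrier's move is 3.0 kcal/mol, that of a gap's move 0.4 kcal/mol; 0.8 kcal/mol or less is the move of eight gaps in ten; the order that is called at B3LYP-D3(BJ)/def2-SVP, in 267 pairs, stands at B3LYP-D3(BJ)/def2-TZVP in 244, is turned round in none and is too close to call in 23; the count takes in this pair too. As for a further pair of this class, the gap at B3LYP-D3(BJ)/def2-SVP stands for the gap at B3LYP-D3(BJ)/def2-TZVP, give or take 0.8 kcal/mol in eight cases of ten; a barrier by itself moves by 3.0 kcal/mol in the median, at least twice as far as a gap (0.4 kcal/mol); the 0.8 kcal/mol comes from the spread of the gaps' moves and says nothing of the error of either level. With 0.9 kcal/mol, the move of this pair's gap lies beyond the allowance of 0.8 kcal/mol; and the order stands: the lower barrier is the trifluoromethyl member's at B3LYP-D3(BJ)/def2-SVP and at B3LYP-D3(BJ)/def2-TZVP.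

How often such an estimate holds was counted on some computed cases of the class; for further cases it may hold less often.

The barriers are better taken from ωB97M-V/def2-TZVP, which on the same geometries gives 55.7 kcal/mol for the tert-butyl member and 52.2 kcal/mol for the trifluoromethyl member.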